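`CC(=O)[N-:8][N+:4](C)=[CH2:3].Br[C:6]#[CH:2]`

The forecaster thought at once of a ring closure in which both new bonds would arise in a single passage over one saddle point. As drawn, one molecule carries a methylene carbon C3 doubly bonded to a methylated, formally positive nitrogen N4, and N4 is joined to a formally negative nitrogen N8 that bears an acetyl group. The other molecule is an alkyne with a bromine on C6 and a hydrogen on C2. In the product a five-membered ring has closed.

How high should the barrier be? The forecaster reasoned that the acetyl group would spread the negative charge of N8 into its carbonyl, so that this nitrogen would be a less eager nucleophile. It reasoned that the bromine would polarise the alkyne and should make it a somewhat better acceptor than the parent alkyne. The forecaster thought that alkynes would pay for the bending of their linear carbons. Weighing these points, the forecaster expected a barrier of middling height.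

How long should the forming bonds be at the saddle point? The forecaster expected unequal separations. It mistook the methylene end for the nucleophilic terminus, which in an azomethine imine like this one is the end nitrogen N8, and so reasoned that the carbon-carbon contact should be the more advanced. On the same mistaken premise, the forecaster thought that the acylated nitrogen would be the weaker donor, so that the nitrogen-carbon contact should stay longer.

Where along the path should the saddle point lie? The forecaster reasoned that both separations would still be long against the final bonds and that the reaction should release much energy, so it expected an early transition state.

Now to the calculation, and to names for the two molecules: partner A is `[CH2:3]=[N+:4](C)[N-:8]C(C)=O`, which bears C3, N4 and N8, and partner B is `[CH:2]#[C:6]Br`, which bears C2 and C6.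

The geometry comes ahead of any energy. The optimised saddle point has a C3-C6 distance of 2.33 Å at the transition state, while the closed ring shows a C3-C6 distance of 1.51 Å at the product end of the path. For this carbon-carbon contact, the blind forecast of 2.20 Å for C3-C6 at the transition state came out 0.13 Å too short, which counts as a hit.

The other contact is the one to nitrogen. Here the saddle point has an N8-C2 distance of 2.32 Å, and the ring ends with an N8-C2 distance of 1.40 Å at the product end of the path. The blind forecast of 2.45 Å for N8-C2 at the transition state came out 0.13 Å too long, which counts as a hit.

What does the climb cost? A convention is needed for that: the level is M06-2X/def2-TZVP//B3LYP-D3(BJ)/def2-SVP in the gas phase and the energies are given in electronic energy, unless something else is named; a barrier is counted from the separated molecules. At the level of the geometry, the 10.7 kcal/mol of electronic energy to distort partner A, the 8.8 kcal/mol of electronic energy to distort partner B and the electronic interaction energy of -12.3 kcal/mol between them add up to the barrier of 7.2 kcal/mol in electronic energy above the separated molecules at B3LYP-D3(BJ)/def2-SVP in the gas phase. The refined energy of the same structure yields a barrier of 12.8 kcal/mol in electronic energy above the separated molecules at M06-2X/def2-TZVP//B3LYP-D3(BJ)/def2-SVP in the gas phase. Concerning that height, the blind forecast of 17.0 kcal/mol for the barrier in electronic energy above the separated molecules at M06-2X/def2-TZVP//B3LYP-D3(BJ)/def2-SVP in the gas phase came out 4.2 kcal/mol too high. Beyond the saddle point, ring closure ends with a reaction energy of -63.4 kcal/mol in electronic energy between the separate, relaxed molecules of the two sides at M06-2X/def2-TZVP//B3LYP-D3(BJ)/def2-SVP in the gas phase.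

How far have the bonds come at the saddle point? One definition is due here: by bond order is meant the Wiberg bond order in the IAO basis, by charge the IAO charge, at B3LYP-D3(BJ)/def2-SVP. In these terms C3-C6 stands at 25% of its change in bond order at the transition state, and N8-C2 stands at 19% of its change in bond order. The bonds that give up order are described by a bond order of 1.48 for C3-N4 and a bond order of 2.56 for C6-C2. For the pair of new bonds, the two forming bonds have made 22% of their change in bond order on average. As to the place of the saddle point on the path, the blind forecast that the transition state would be early holds: the transition state is early.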